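`C=C[C@H](O)[N@@H+:4]([O-:7])[CH3:5]`

N4 in the reactant carries four substituents as drawn: a hydrogen, the methyl carbon C5, the oxygen O7, and a carbon that bears a hydroxyl group, a hydrogen and a vinyl group; the reaction reads `C=C[C@H](O)[N@@H+:4]([O-:7])[CH3:5]>>C=CC(O)[NH:4][O:7][CH3:5]`. Sorted by what happens to the bonds, this step stands with steps that start from one molecule, from a public data set, recomputed alike, in which likewise a carbon-oxygen bond forms and a carbon-nitrogen bond breaks. Of a structure only the changing bonds, and which of them have an atom in common, decide on membership; 10 non-hydrogen atoms is the largest member's size. The reactant is a single molecule with two formal charges on adjacent atoms: N4 is drawn with a positive charge, and O7, bonded to N4 and to nothing else, with a negative one. Its net charge is zero. The carbon next to N4 is a stereocentre as drawn, and N4 carries a stereo mark of its own. Among the non-hydrogen atoms, C5 is bonded to N4 alone, and it carries three hydrogens. Three atoms react, N4, C5 and O7, and N4 and O7 are bonded to each other in the reactant. Two bonds change, and C5 is common to both: C5-O7 forms and C5-N4 breaks in the same step. In the product O7 bears the methyl group, and N4 has three neighbours: O7, its hydrogen and the carbon with the hydroxyl group. Neither atom carries a formal charge there. Geometries from B3LYP-D3(BJ)/def2-SVP; on them electronic energies in the gas phase, barriers from the minimum at the reactant end of the path. At B3LYP/def2-SVP this step's barrier is 62.6 kcal/mol, at B3LYP-D3(BJ)/def2-SVP 63.5 kcal/mol: a move by +0.9 kcal/mol. Eight of ten of the 145 steps of its class computed alike show a move between +0.2 kcal/mol and +1.2 kcal/mol, with a median of +0.8 kcal/mol: this step lies inside that span. For a next step of this class computed alike: add the class's median to the barrier at B3LYP/def2-SVP and allow for 0.6 kcal/mol: in eight of ten or more of these steps the sum lay that near the barrier at B3LYP-D3(BJ)/def2-SVP. If nothing is added, this step's barrier at B3LYP/def2-SVP is 0.9 kcal/mol off the one at B3LYP-D3(BJ)/def2-SVP; adding the median gives 63.4 kcal/mol and leaves 0.1 kcal/mol: within the allowance. This step belongs to the 145 steps counted.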